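Let us begin with the bonds that change, read off `[n:5]1[o:3][cH:2][cH:4][c:1]1[CH3:6]>>[N:5](=[C:1]=[CH:4][CH:2]=[O:3])[CH3:6]`. On the left we draw a five-membered ring holding a ring oxygen next to a ring nitrogen, with a methyl group on the carbon beside that nitrogen; on the right we draw an open chain running from a methyl-bearing nitrogen to an aldehyde group. C6-N5 forms, C6-C1 breaks and N5-O3 breaks.

In e, and in the order reactant end of the path, transition state, product end, the labelled atoms bear these IAO charges, at B3LYP-D3(BJ)/def2-SVP: C6 -0.40, -0.29, -0.27; C1 0.12, 0.24, 0.27; C4 -0.25, -0.40, -0.36; C2 0.05, 0.24, 0.25; O3 -0.15, -0.44, -0.42; N5 -0.14, -0.16, -0.17.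

O3 is the ring oxygen on the left of our board, bonded to the nitrogen and to a ring carbon, and on the right it is the oxygen of the aldehyde group; in the calculation, on the way to the transition state O3 has become more negative by 0.29 e: the largest such shift among the labelled atoms. C2 is the ring carbon attached to that oxygen, the one that carries a hydrogen and ends up as the aldehyde carbon, and among the labelled atoms C2 has become more positive by 0.19 e on the way to the transition state, more than any other. Most of the shift in charge on the labelled atoms is done by the transition state.

Once more in the order reactant end of the path, transition state, product end, the bonds that change have these Wiberg orders (IAO basis, at B3LYP-D3(BJ)/def2-SVP): C6-N5 0.01, 0.40, 1.00; C6-C1 1.03, 0.65, 0.01; N5-O3 1.07, 0.09, 0.03; C1-C4 1.23, 1.39, 1.59; C1-N5 1.62, 1.79, 2.19; C2-C4 1.62, 1.16, 1.10; O3-C2 1.17, 1.76, 1.82.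

N5-O3 is the bond that holds the ring shut, and C6-C1 is the bond that ties the methyl group to the ring carbon. For these bonds the computed path shows that at the transition state N5-O3, which breaks, has gone through 95% of its change in bond order, the most among the bonds that form or break, and C6-C1, which breaks, through 37%, the least. The Wiberg orders of an atom's own changing bonds, summed at the reactant end of the path, then at the transition state, then at the product end: O3 (N5-O3 and O3-C2): 2.24, 1.85, 1.85, with a value at the transition state that is neither its lowest nor its highest by as much as 0.10; C2 (C2-C4 and O3-C2): 2.79, 2.92, 2.92, with a value at the transition state that is neither its lowest nor its highest by as much as 0.10.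

For the methyl group passing from C1 to N5 while the ring opens, we write on the board a barrier in electronic energy above the minimum at the reactant end of the path at ωB97M-V/def2-TZVP//B3LYP-D3(BJ)/def2-SVP in the gas phase that comes to 59.6 kcal/mol.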